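The ring of `Cc1cc[nH:2][c:1](=[O:7])n1` has six atoms, two of them nitrogen. N2 carries the hydrogen H2 and is bonded to C1. C1 carries the exocyclic oxygen O7, and its other ring neighbour is the second ring nitrogen, whose next neighbour in the ring bears the methyl group. The other reactant, `[OH2:5]`, holds H5 on O5. The whole change is drawn as `Cc1cc[nH:2][c:1](=[O:7])n1.[OH2:5]>>Cc1cc[n:2][c:1]([OH:7])n1.[OH2:5]`. H2 moves from N2 to O5, and H5 moves from O5 to O7. Thus H2-O5 and O7-H5 form, while H2-N2 and O5-H5 break. C1-O7 drops to a single bond. The step drawn here, read from left to right, is a tautomerisation by a 1,3-proton shift over one relay molecule.

What does the climb to the saddle point cost, from which starting point is it counted, and what becomes of the number when the level changes? A first number needs a convention: unless something else is named, barriers are counted from the separated molecules and given in electronic energy, in a conductor-like polarizable continuum model of water, at ωB97M-V/def2-TZVP//B3LYP-D3(BJ)/ma-def2-SVP (with p functions on hydrogen); the geometries were optimised in that medium too. For this step the calculation gives a barrier of 11.5 kcal/mol at ωB97M-V/def2-TZVP//B3LYP-D3(BJ)/ma-def2-SVP (with p functions on hydrogen) in a conductor-like polarizable continuum model of water, in electronic energy, above the separated molecules. The two molecules can also meet in a complex on the way to the saddle point, and that complex is a starting point of its own. Counted from there, the same saddle point carries a barrier of 17.0 kcal/mol at ωB97M-V/def2-TZVP//B3LYP-D3(BJ)/ma-def2-SVP (with p functions on hydrogen) in a conductor-like polarizable continuum model of water, in electronic energy, above the complex of the two partners. How far apart do the two zeros lie? Counted from the complex of the two partners the barrier in electronic energy at B3LYP-D3(BJ)/ma-def2-SVP (with p functions on hydrogen) in a conductor-like polarizable continuum model of water is 5.8 kcal/mol higher than counted from the separated molecules. The depth of the complex is no sharp number here: in a double-zeta basis close partners borrow each other's basis functions, and that lowers both the complex and the transition state by a few kcal/mol against the separated molecules.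

The level is the next thing to vary, on unchanged geometries. What number does the barrier take at each one? Side by side, the barrier in electronic energy above the separated molecules in a conductor-like polarizable continuum model of water, always with the saddle point and the minima on both sides as optimised at B3LYP-D3(BJ)/ma-def2-SVP (with p functions on hydrogen), comes to 10.2 kcal/mol at B3LYP-D3(BJ)/ma-def2-SVP (with p functions on hydrogen), 10.8 kcal/mol at B3LYP-D3(BJ)/def2-TZVP, 10.0 kcal/mol at M06-2X/def2-TZVP and 11.5 kcal/mol at ωB97M-V/def2-TZVP.

Where does the step lead? The step ends with a 5.3 kcal/mol reaction energy at B3LYP-D3(BJ)/ma-def2-SVP (with p functions on hydrogen) in a conductor-like polarizable continuum model of water, in electronic energy, between the minima at the two ends of the path. The same path shows a 3.7 kcal/mol reaction energy at ωB97M-V/def2-TZVP//B3LYP-D3(BJ)/ma-def2-SVP (with p functions on hydrogen) in a conductor-like polarizable continuum model of water, in electronic energy, between the minima at the two ends of the path.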